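Student: When the carbamic acid adds across the enediol, what happens along the path, and how high is the hill?

Start with what the drawings show. The first partner is `N[C:9](=O)[OH:4]`. Its carbon C9 carries an amino group, a doubly bonded oxygen and the hydroxyl oxygen O4. The second partner is `O/[CH:1]=[CH:3]\O`. C1 and C3 are joined by a double bond, and each of them bears one hydroxyl group and one hydrogen. The product is `N[C:9](=O)[CH:1](O)[CH:3](O)[OH:4]`. Reading one side against the other tells you the bookkeeping. C9-C1 forms. O4-C3 forms. C9-O4 breaks. C3-C1 drops to a single bond. The atoms C9, C1, C3 and O4 make up a ring of four atoms at the transition state.

Before any number, consider what a forecaster who saw only these structures expected. The forecaster reasoned that a four-centre exchange would avoid moving all its bonds at once. It reasoned that the two hydroxyl groups should make C1 a nucleophile toward C9, and that C3 could carry the positive charge left by that attack. The forecaster thought that O4 would leave C9 and swing onto C3 only once this charge separation had developed. It therefore expected carbon-carbon bond formation and then hydroxyl migration, as two stages over one saddle. The forecaster judged that the saddle should lie near the middle of the bond changes. It also expected a high barrier, arguing that the amino group should deactivate C9 and that the gas phase would give charge separation no help.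

Now walk the path. Two conventions come with us: bond orders are Wiberg bond orders in the IAO basis, and what follows is electronic energy at B3LYP-D3(BJ)/def2-SVP in the gas phase wherever nothing else is named, with each barrier counted from the complex of the two partners.

Look at the three distances around C9 and O4 near the reactant end: at 25% of the stretch of the path in which the bonds change the electronic energy at B3LYP-D3(BJ)/def2-SVP in the gas phase is 51.2 kcal/mol above the complex of the two partners, with C9-C1 at 1.98 Å (bond order 0.36), O4-C3 at 2.43 Å (0.03), C9-O4 at 1.43 Å (0.89). Next, ask where the top is. The transition state lies at 45% of the stretch of the path in which the bonds change. On the location of the saddle among the bond changes, the blind forecast that the transition state would be central holds: judged by how far the bond changes have come, the transition state is central.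

What is the sequence of the two new bonds? The forecast that C9-C1 would change before O4-C3 along the path holds: along the path C9-C1 changes before O4-C3. The leaving bond can be placed as well: along the path C9-C1 changes before C9-O4.

Then go to the product end and look at the same three distances again: at 99% of the stretch of the path in which the bonds change the electronic energy at B3LYP-D3(BJ)/def2-SVP in the gas phase is 16.2 kcal/mol above the complex of the two partners, with C9-C1 at 1.55 Å (bond order 0.91), O4-C3 at 1.47 Å (0.89), C9-O4 at 2.20 Å (0.07). As for the shape of the whole journey, the blind forecast that the path would run in two stages does not hold: the path has a single stage.

That leaves the height. For the climb the calculation gives a barrier in electronic energy above the complex of the two partners at B3LYP-D3(BJ)/def2-SVP in the gas phase that comes to 57.6 kcal/mol. A single-point energy on the same geometries yields a barrier in electronic energy above the complex of the two partners at ωB97M-V/def2-TZVP//B3LYP-D3(BJ)/def2-SVP in the gas phase that comes to 53.9 kcal/mol. Concerning the height, the blind forecast of 38.0 kcal/mol for the barrier in electronic energy above the complex of the two partners at B3LYP-D3(BJ)/def2-SVP in the gas phase lies 19.6 kcal/mol under the calculated value.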